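`CO[C@:7]12[CH:6]=[CH:11][C@H:9]([O:8][C:3]1=O)[CH:4]=[C:10]2c1cccs1>>CO[c:7]1[cH:6][cH:11][cH:9][cH:4][c:10]1-c1cccs1.O=[C:3]=[O:8]`

`CO[C@:7]12[CH:6]=[CH:11][C@H:9]([O:8][C:3]1=O)[CH:4]=[C:10]2C(F)(F)F>>CO[c:7]1[cH:6][cH:11][cH:9][cH:4][c:10]1C(F)(F)F.O=[C:3]=[O:8]`

The two reactions drawn here belong to one class: read from left to right, each is a retro-Diels-Alder loss of carbon dioxide from the bicyclic adduct of a 2-pyrone and an alkyne.

Same in both: the bicyclic core and what happens to it. The core is a six-membered carbon ring spanned by a two-atom bridge, and that bridge is a cyclic ester. Ring carbons C7 and C9 are the bridgeheads. C7 carries a methoxy group and the carbonyl carbon C3 of the ester; C9 carries a hydrogen and the ester's ring oxygen O8. The other two links between the bridgeheads are the drawn alkene units, C6-C11 on one side and C10-C4 on the other.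

Reading the drawing, two bonds break, C7-C3 and C9-O8, and no new bond forms between atoms that start apart. O8-C3 rises to a double bond, beside the carbonyl oxygen that C3 already holds.

What differs is the one group on C10: a thiophene ring in the 2-thienyl member, bonded through a ring carbon next to sulfur, and a trifluoromethyl group in the trifluoromethyl member, bonded through its carbon. None of the bonds at C10 breaks. C10 is bonded directly to C7, so the group sits next to an atom where a bond breaks; C4 lies between C10 and C9.

Each member gives carbon dioxide plus a benzene ring that carries the methoxy group on C7 and the varied group on the neighbouring C10.

No lower barrier is named where the two lie within 1.0 kcal/mol; electronic energy and the level B3LYP-D3(BJ)/def2-SVP apply to every barrier here; for either member a barrier is the height above the reactant at its lowest located minimum; no structure is optimised anew in the solvent model: the geometries are the gas-phase ones.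

In the gas phase the barrier is 11.9 kcal/mol for the 2-thienyl member and 12.8 kcal/mol for the trifluoromethyl member; with 0.9 kcal/mol between the two, the barriers are too close to call.

In a conductor-like polarizable continuum model of toluene one finds a barrier of 10.7 kcal/mol for the 2-thienyl member and of 12.5 kcal/mol for the trifluoromethyl member; between the two lies a gap of 1.8 kcal/mol, the 2-thienyl member being the lower.

Between the gas phase and the conductor-like model of toluene the two barriers move by -1.2 kcal/mol (the 2-thienyl member) and -0.3 kcal/mol (the trifluoromethyl member); the gap, the trifluoromethyl member's barrier less the 2-thienyl member's, goes from +0.9 kcal/mol to +1.8 kcal/mol: a move of 0.9 kcal/mol.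

Among 329 counted pairs that 247 reactions of the class form, barriers move by 0.5 kcal/mol in the median, gaps by 0.2 kcal/mol, each taken without its sign; in eight of ten pairs the gap moves by 0.4 kcal/mol at most; of the 129 pairs with a called gap in the gas phase the order is the same in the conductor-like model of toluene for 115, the other way round for none and too close to call for 14; this pair is among those counted.

As for a further pair of this class, take the gap in the gas phase as the estimate of the gap in the conductor-like model of toluene, usually to within 0.4 kcal/mol; the barriers themselves move at least twice as far: 0.5 kcal/mol in the median against 0.2 kcal/mol; the 0.4 kcal/mol comes from the spread of the gaps' moves and says nothing of the error of the continuum model.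

This pair's gap moves by 0.9 kcal/mol, beyond the allowance of 0.4 kcal/mol; too close to call in the gas phase, the pair's order is called in the conductor-like model of toluene: the 2-thienyl member has the lower barrier.

How often such an estimate holds was counted on some computed cases of the class; for further cases it may hold less often.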